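`CC[c:6]1o[cH:3][cH:5][cH:4]1.c1coc(C[CH:9]=[O:8])c1`

Same in both reactions: the aldehyde partner `[O:8]=[CH:9]Cc1ccco1`, whose carbonyl carbon is C9 and carbonyl oxygen is O8, and a furan ring with C3 and C6 as the two ring carbons next to the ring oxygen. C3 carries a hydrogen in both. The second furan ring, hanging off C9 through a methylene, takes part in no drawn bond change.

The ethyl case as drawn: `CC[c:6]1o[cH:3][cH:5][cH:4]1.c1coc(C[CH:9]=[O:8])c1>>CC[C@@:6]12O[C@@H:3]([CH:5]=[CH:4]1)[C@@H:9](Cc1ccco1)[O:8]2`. Two bonds form, C3-C9 and C6-O8. C9-O8 drops to a single bond, C3-C5 and C4-C6 drop to single bonds, and C5-C4 rises to a double bond. Both members are endo, and at the transition state the reacting atoms form a ring of six atoms.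

The one change sits on C6: `CCc1ccco1` carries the ethyl group there, `Clc1ccco1` the chloro group. So the varied group stands directly on an atom that gains a bond, the one that takes up O8, while the other new bond forms at the opposite side of the ring.

Open questions for myself: what does this swap do to the barrier? What happens at C6 at the transition state, and what happens away from it? Where does each reaction end up?

The setting, unless another is named: electronic energy, ωB97M-V/def2-TZVP//B3LYP-D3(BJ)/def2-SVP, the gas phase, with a barrier measured from the separated molecules. Across the pair, going from the ethyl member to the chloro member raises the barrier in electronic energy above the separated molecules at ωB97M-V/def2-TZVP//B3LYP-D3(BJ)/def2-SVP in the gas phase by 2.1 kcal/mol, from 18.8 kcal/mol to 20.9 kcal/mol.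

On to the two transition states. Bond orders are Wiberg bond orders in the IAO basis and charges are IAO charges, at B3LYP-D3(BJ)/def2-SVP. The varied group stands on C6. The bond to ask about next is C6-O8, and then C3-C9. Which of these two has come further in each member? At the transition state of the ethyl member, C3-C9 is further along than C6-O8, and at the transition state of the chloro member, C3-C9 is further along than C6-O8. Now the shares of bond change and the charges on the other reacting atoms, member beside member: the two members are about the same in the share of its change in bond order that C3-C9 has made, the share of its change in bond order that C6-O8 has made, the charge on C3, the charge on C9 and the charge on O8, all at the transition state.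

What about the atom carrying the group? The charge on C6 at the transition state of the ethyl member, 0.33 e, is more positive than that at the transition state of the chloro member, 0.27 e. And where on the path does the saddle point stand? In the calculation, the transition state is central in both members.

The ends of the two paths are `CC[C@:6]12[CH:4]=[CH:5][C@H:3](O1)[C@@H:9](Cc1ccco1)[O:8]2` and `Cl[C@:6]12[CH:4]=[CH:5][C@H:3](O1)[C@@H:9](Cc1ccco1)[O:8]2`, each with its group still on C6, now a saturated carbon bonded to two oxygens. For these ends, the reaction energy in electronic energy between the separate, relaxed molecules of the two sides at ωB97M-V/def2-TZVP//B3LYP-D3(BJ)/def2-SVP in the gas phase for the ethyl member, -3.2 kcal/mol, and that for the chloro member, -3.4 kcal/mol, are about the same.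

One last check, with the energies taken straight from the geometry calculations: the barrier in electronic energy above the separated molecules at B3LYP-D3(BJ)/def2-SVP in the gas phase for the ethyl member, 17.7 kcal/mol, is lower than that for the chloro member, 19.5 kcal/mol.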